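The ring of atoms in which the bonds change is what I look for when I read `COC[N:2]=[N+:5]=[N-:9].C[C:3]([N+](=O)[O-])=[CH2:8]>>COC[N:2]1[N:5]=[N:9][CH2:8][C@:3]1(C)[N+](=O)[O-]`. At the transition state the reacting atoms form a ring of five atoms: N2, N5, N9, C8 and C3. Start with the partners as drawn. One is the azide `COC[N:2]=[N+:5]=[N-:9]`, a chain of three nitrogens attached to a methoxymethyl group. N2 is the nitrogen bonded to that group, N5 in the middle carries the formal plus charge, and N9 at the end of the chain carries the formal minus charge. N2 and N5 share a double bond, and so do N5 and N9. The other partner is `[CH2:8]=[C:3](C)[N+](=O)[O-]`. Its carbon-carbon double bond runs between C3 and C8. C3 bears a methyl group and a nitro group, and C8 is a methylene end.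

Now read across the arrow. N2 joins the substituted carbon C3, and N9 joins the methylene carbon C8. Two new bonds form: N2-C3 and N9-C8. N2-N5 drops to a single bond, and so does C3-C8. N5-N9 is drawn as a double bond on both sides of the arrow. The product `COC[N:2]1[N:5]=[N:9][CH2:8][C@:3]1(C)[N+](=O)[O-]` has a five-membered ring of three nitrogens and two carbons. In it, N2 has three single bonds: to the methoxymethyl carbon, to N5 and to C3. C3 now carries four different neighbours: N2, C8, the methyl group and the nitro group.

Each number in a solvent rests on single points at the gas-phase geometries, in electronic energy at B3LYP-D3(BJ)/def2-SVP, and is set against the gas phase; the barrier is counted from the complex of the two partners; up to 0.5 kcal/mol counts as about the same. For this addition the calculation gives a barrier of 20.4 kcal/mol in the gas phase. In the conductor-like model acetonitrile lowers the barrier by 0.6 kcal/mol and toluene lowers it by 0.4 kcal/mol: the second counts as about the same as in the gas phase. The methoxymethyl group on N2 lies outside the ring of the product as drawn. In SMD acetonitrile lowers the barrier by 1.1 kcal/mol and toluene lowers it by 0.8 kcal/mol. The conductor-like model and SMD lie within 0.5 kcal/mol of each other in the barrier, for each solvent. The charges are IAO charges. The labelled atoms are the azide nitrogens N2, N5 and N9 and the alkene carbons C3 and C8; N2-C3 and N9-C8 form there, and N2-N5 and C3-C8 each drop to a single bond. The labelled atoms bear 0.28 e less charge, whatever its sign, at the transition state than at the reactant end of the path. Of every 100 steps computed alike whose labelled atoms bear over 0.10 e less charge, signs aside, at the transition state, acetonitrile in the conductor-like model lowers the barrier in 31, leaves it about the same in 37 and raises it in 32: this step is one of the 31 with the lower barrier; in SMD acetonitrile lowers this step's barrier.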